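Start from the drawing of `FC(F)(F)O/[C:7](=[CH:8]/[CH:1]=[CH2:6])[CH:5]=[CH2:9]`. Six carbons run in a row, C9, C5, C7, C8, C1 and C6, with three double bonds between them and a methylene group at each end. The only substituent is the trifluoromethoxy group, bound through its oxygen to C7, an inner carbon of the chain. The two carbons that must meet, C6 and C9, carry nothing but hydrogen. In the step the new bond C6-C9 forms and gives the six-membered ring of `FC(F)(F)O[C:7]1=[CH:5][CH2:9][CH2:6][CH:1]=[CH:8]1`. C6-C1, C8-C7 and C5-C9 each drop to a single bond, while C1-C8 and C7-C5 each rise to a double bond. No bond breaks.

The forecaster reasoned that a group on an inner carbon would take almost no part in the bond being made. It reasoned that the oxygen lone pair and the pull of the trifluoromethyl group should roughly offset each other. It therefore expected a barrier only marginally under that of the unsubstituted triene. The forecaster argued that closure should release energy because a sigma bond replaces a pi bond, and that the two remaining double bonds would stay conjugated. It expected the energy released to stay close to the parent value, with a little extra stabilisation from the oxygen on a conjugated double bond of the product.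

Now an energy is needed, and a convention with it: what follows is electronic energy at ωB97M-V/def2-TZVP on geometries from B3LYP-D3(BJ)/def2-SVP in the gas phase wherever nothing else is named, with each barrier counted from the reactant at its lowest located minimum. For the saddle point the calculation finds a barrier in electronic energy above the reactant at its lowest located minimum at ωB97M-V/def2-TZVP//B3LYP-D3(BJ)/def2-SVP in the gas phase that comes to 28.9 kcal/mol. The blind forecast of 29.5 kcal/mol for the barrier in electronic energy above the reactant at its lowest located minimum at ωB97M-V/def2-TZVP//B3LYP-D3(BJ)/def2-SVP in the gas phase lies 0.6 kcal/mol over the calculated value and counts as a hit. On the energy of the closure, the blind forecast of -18.0 kcal/mol for the reaction energy in electronic energy between the separate, relaxed molecules of the two sides at ωB97M-V/def2-TZVP//B3LYP-D3(BJ)/def2-SVP in the gas phase lies 2.1 kcal/mol over the calculated value.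

The same saddle point can be quoted in other kinds of energy. With vibrations at rest included, going from electronic energy to electronic energy with zero-point energy at B3LYP-D3(BJ)/def2-SVP in the gas phase moves the barrier, counted from the reactant at its lowest located minimum, by 0.3 kcal/mol, which counts as about the same. One kind further on, going from electronic energy to enthalpy at B3LYP-D3(BJ)/def2-SVP in the gas phase moves the barrier, counted from the reactant at its lowest located minimum, by 1.0 kcal/mol, which counts as about the same. Next comes the free energy, with a barrier in free energy (harmonic, 1 atm) above the reactant at its lowest located minimum at ωB97M-V/def2-TZVP//B3LYP-D3(BJ)/def2-SVP in the gas phase that comes to 29.2 kcal/mol. Treating the soft vibrations by the other scheme leaves a barrier in free energy (low modes after Grimme, 1 atm) above the reactant at its lowest located minimum at ωB97M-V/def2-TZVP//B3LYP-D3(BJ)/def2-SVP in the gas phase that comes to 29.3 kcal/mol. The standard state of a free energy for dissolved species fixes every species at unit molar concentration in place of unit pressure. Quoted that way, the step has a barrier in free energy (harmonic, 1 M) above the reactant at its lowest located minimum at ωB97M-V/def2-TZVP//B3LYP-D3(BJ)/def2-SVP in the gas phase that comes to 29.2 kcal/mol.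

The starting point of the count is the remaining choice. Followed back from the saddle point, the path ends in a minimum of its own, and from there the computed climb is a barrier in electronic energy above the minimum at the reactant end of the path at ωB97M-V/def2-TZVP//B3LYP-D3(BJ)/def2-SVP in the gas phase that comes to 22.2 kcal/mol.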